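For the step `C[C:8]1=[C:2](C(F)(F)F)[C@@:4]2(C(F)(F)F)[C:7](=O)[O:6][C@@H:3]1[CH:1]=[CH:9]2>>O=[C:7]=[O:6].C[c:8]1[cH:3][cH:1][cH:9][c:4](C(F)(F)F)[c:2]1C(F)(F)F`, how far along its path does the saddle point lie, and where does that stand among the steps of its class?

Two bonds have to be broken, C4-C7 and C3-O6, and the drawing marks no bond that forms. The reactant `C[C:8]1=[C:2](C(F)(F)F)[C@:4]2(C(F)(F)F)[CH:9]=[CH:1][C@H:3]1[O:6][C:7]2=O` is a bicyclic molecule with two bridgehead carbons, C3 and C4. Three bridges of two atoms each join them: C8 and C2, linked by a double bond; C1 and C9, linked by a double bond; and the ester bridge O6 and C7, in which C7 carries a doubly bonded oxygen. C4 is thus bonded to C2, C9 and C7, and C3 to C8, C1 and O6. The products are carbon dioxide, `O=[C:7]=[O:6]`, which takes up C7, O6 and the carbonyl oxygen, and `C[c:8]1[cH:3][cH:1][cH:9][c:4](C(F)(F)F)[c:2]1C(F)(F)F`, a benzene ring made of the six carbons C1, C2, C3, C4, C8 and C9.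

As drawn, from left to right, this step is a retro-Diels-Alder loss of carbon dioxide from the bicyclic adduct of a 2-pyrone and an alkyne.

The bridgehead C4 carries a trifluoromethyl group beside its three bonds to the bridges. The other bridgehead, C3, carries one hydrogen. C2, next to C4, carries a second trifluoromethyl group, and C8, next to C3, carries a methyl group. C1 and C9 carry one hydrogen each. Read around the ring, the three groups stand on the neighbouring atoms C8, C2 and C4, and hydrogens stand on C9, C1 and C3. C4-C7 joins two carbons, and C3-O6 joins a carbon to an oxygen. When these two bonds break, the ester bridge leaves as one molecule, and O6-C7 gains double-bond character. C3 ends bonded to C8, C1 and its hydrogen, and C4 ends bonded to C2, C9 and its trifluoromethyl group. In the ring, C4-C9, C4-C2, C1-C3 and C3-C8 gain double-bond character, while C9-C1 and C2-C8 give up part of theirs.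

How far a bond has come means the share that it has made of its change in Wiberg bond order between the path's two ends; energies are electronic, at B3LYP-D3(BJ)/def2-SVP, in the gas phase, counted from the minimum at the reactant end of the path. 16.9 kcal/mol up to the saddle point, -52.2 kcal/mol from end to end of the path. At the saddle point C4-C7 measures 1.83 Å (bond order 0.57) and C3-O6 measures 1.90 Å (bond order 0.45). There the two breaking bonds have come 42% of their way on the mean; in its class, 372 steps computed alike, the median is 39% and eight of ten lie between 36% and 41%: this step lies at the upper edge of that span, within a point of its end. These steps split at their median reaction energy, -53.4 kcal/mol: the more downhill half has its saddle points at a median of 39%, the other half at 39%: within a point of each other: in this class the two halves do not part; this step is of the less downhill half. Over 167 classes computed alike the classes' saddle points lie at a median of 26% in the most downhill third of the classes, by their median reaction energies (-107.9 kcal/mol to -35.0 kcal/mol), of 39% in the middle third and of 51% in the third at the uphill end (-7.8 kcal/mol to +38.4 kcal/mol); this step's class, at -53.4 kcal/mol, stands in the first third; for related steps textbooks know this direction, the more downhill the earlier the saddle point, as the Hammond postulate. Of every 100 steps of this step's class 0 have the bond in C4-C7's place further along at the saddle point, 83 the one in C3-O6's place, and in 17 the two are level or no call can be made; for this step no call can be made. On a next step of this step's class allow for 3 points to either side of the class's median: eight of ten or more of its steps lie within that.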